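`N#C[C@@:2]12[CH:9]=[CH:4][C@@H:6]([CH2:1][CH2:5]1)[C:8]([N+](=O)[O-])=[C:10]2C(F)(F)F`

Which bonds have to be made and which broken, and are C2-C5 and C6-C1 among them? You read that off the drawing: `N#C[C@@:2]12[CH:9]=[CH:4][C@@H:6]([CH2:1][CH2:5]1)[C:8]([N+](=O)[O-])=[C:10]2C(F)(F)F>>N#C[c:2]1[cH:9][cH:4][cH:6][c:8]([N+](=O)[O-])[c:10]1C(F)(F)F.[CH2:1]=[CH2:5]`. The step drawn here, read from left to right, is a retro-Diels-Alder loss of an alkene from a bicyclooctadiene to an arene.

Two bonds break, C2-C5 and C6-C1, and you will find no new bond between atoms that start apart. What are you looking at in the reactant, `N#C[C@@:2]12[CH:9]=[CH:4][C@@H:6]([CH2:1][CH2:5]1)[C:8]([N+](=O)[O-])=[C:10]2C(F)(F)F`? Take C2 and C6 as the two bridgeheads. Three bridges of two carbons each join them: C9 and C4, drawn with a double bond between them; C10 and C8, also drawn with a double bond; and C5 and C1, two methylene carbons joined by a single bond. What sits on the reacting atoms? C2 bears the cyano group and C6 a hydrogen. C10 carries the trifluoromethyl group and C8 the nitro group, with its formal positive charge on nitrogen and a formal negative charge on one oxygen. Where do the methylene carbons end up? C1-C5 rises to a double bond, and that pair departs as the alkene `C=C`. The other six carbons make up the six-membered ring of the arene `N#C[c:2]1[cH:9][cH:4][cH:6][c:8]([N+](=O)[O-])[c:10]1C(F)(F)F`. There C2-C9, C2-C10, C4-C6 and C6-C8 gain double-bond character, and C9-C4 and C8-C10, the two double bonds of the reactant, become ring bonds of the arene.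

Each barrier stands above the reactant at its lowest located minimum; all barriers rest on electronic energies from B3LYP-D3(BJ)/def2-SVP; a solvent model enters by single points alone, on the geometries optimised in the gas phase. This step has a barrier of 26.7 kcal/mol in the gas phase and one of 26.6 kcal/mol in a conductor-like polarizable continuum model of acetonitrile, a shift of -0.1 kcal/mol with the change of medium. Looking at all 158 counted steps of this class, the same change of medium shifts the barrier by -0.7 kcal/mol in the median, and by -1.2 kcal/mol to -0.1 kcal/mol in eight of ten; this step is one of the counted; it lies at the upper edge of that span. If a further step of this class is in question, take 0.7 kcal/mol off the value in the gas phase, and the result estimates that step's barrier in the conductor-like model of acetonitrile, plus or minus 0.6 kcal/mol (so far does the span reach from its median); no error of a continuum model is in that margin, only the spread of the shift; with 0.6 kcal/mol of margin on 0.7 kcal/mol, eight cases of ten share the sign of the shift, while its size runs from -1.2 kcal/mol to -0.1 kcal/mol. For the step at hand, 26.7 kcal/mol less 0.7 kcal/mol gives 26.0 kcal/mol, beside 26.6 kcal/mol computed in the conductor-like model of acetonitrile; the gap, 0.6 kcal/mol, lies inside the margin; the barrier in the gas phase, left as it is, lies 0.1 kcal/mol from the value computed in the conductor-like model of acetonitrile: nearer than the rule's estimate. On the same geometries the more reliable ωB97M-V/def2-TZVP gives this step a gas-phase barrier of 34.8 kcal/mol.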